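How can a single saddle point have several barriers, and which one do I quote for this boron shift?

Let us start from the drawing: `COC[C:1](=[O:8])[CH2:7][B:6](OC)OC>>COC[C:1]([O:8][B:6](OC)OC)=[CH2:7]`. On the left, C1 is a carbonyl carbon, double-bonded to O8, and it carries a methoxymethyl group on one side and the methylene carbon C7 on the other. C7 carries B6, and B6 carries two methoxy groups. On the right, those two methoxy groups are still on B6, the methoxymethyl group is still on C1, and C7 is a methylene end. Reading across, B6-O8 is a new bond and B6-C7 is lost. C7-C1 rises to a double bond, and C1-O8 drops to a single bond. As drawn, from left to right, this step is a 1,3-shift of boron from carbon to oxygen in an alpha-boryl ketone.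

Between those two structures lies one saddle point. How high is it? How far does that height move when the method changes, and when a solvent is brought in? And where does the step end?

Now to what you asked. A barrier is a difference between two energies, so any quoted value has to name the kind of energy, the point it is counted from, the level of theory and the medium. Those choices are made once here: barriers are counted from the reactant at its lowest located minimum; unless something else is named they are given in electronic energy, in the gas phase, at ωB97M-V/def2-TZVP//B3LYP-D3(BJ)/def2-SVP. On that footing, this step has a barrier in electronic energy above the reactant at its lowest located minimum at ωB97M-V/def2-TZVP//B3LYP-D3(BJ)/def2-SVP in the gas phase that comes to 27.4 kcal/mol.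

Next, keep the structures and change only the method that supplies the energy. On the geometries optimised at B3LYP-D3(BJ)/def2-SVP, the saddle point's and those of the minima on both sides, the barrier in electronic energy above the reactant at its lowest located minimum in the gas phase comes to 30.4 kcal/mol at B3LYP-D3(BJ)/def2-SVP, 26.5 kcal/mol at M06-2X/6-31G(d), 31.7 kcal/mol at ωB97X-D/6-311+G(d,p), 30.0 kcal/mol at ωB97X-D/def2-TZVP and 27.4 kcal/mol at ωB97M-V/def2-TZVP.

Each of these values can be read against the level that produced the geometries. Set against B3LYP-D3(BJ)/def2-SVP, M06-2X/6-31G(d)//B3LYP-D3(BJ)/def2-SVP lowers the barrier, counted from the reactant at its lowest located minimum, by 3.9 kcal/mol, both in electronic energy in the gas phase. In the same comparison, set against B3LYP-D3(BJ)/def2-SVP, ωB97X-D/6-311+G(d,p)//B3LYP-D3(BJ)/def2-SVP raises the barrier, counted from the reactant at its lowest located minimum, by 1.3 kcal/mol, both in electronic energy in the gas phase. Then, set against B3LYP-D3(BJ)/def2-SVP, ωB97X-D/def2-TZVP//B3LYP-D3(BJ)/def2-SVP moves the barrier, counted from the reactant at its lowest located minimum, by 0.4 kcal/mol, which counts as about the same, both in electronic energy in the gas phase.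

The medium comes next, with two solvents, each treated by two continuum models. Going from the gas phase to a conductor-like polarizable continuum model of acetonitrile at B3LYP-D3(BJ)/def2-SVP, in electronic energy, moves the barrier, counted from the reactant at its lowest located minimum, by 0.6 kcal/mol, which counts as about the same. With the second model of that solvent, going from the gas phase to the SMD (solvation model based on density) continuum model of acetonitrile at B3LYP-D3(BJ)/def2-SVP, in electronic energy, moves the barrier, counted from the reactant at its lowest located minimum, by 0.5 kcal/mol, which counts as about the same. Turning to the other solvent, going from the gas phase to a conductor-like polarizable continuum model of toluene at B3LYP-D3(BJ)/def2-SVP, in electronic energy, moves the barrier, counted from the reactant at its lowest located minimum, by 0.3 kcal/mol, which counts as about the same. Its second model completes the set: going from the gas phase to the SMD (solvation model based on density) continuum model of toluene at B3LYP-D3(BJ)/def2-SVP, in electronic energy, moves the barrier, counted from the reactant at its lowest located minimum, by 0.0 kcal/mol, which counts as about the same.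

That leaves the end of the path, the structure with B6 on O8.

The step has a reaction energy of -11.3 kcal/mol in electronic energy between the minima at the two ends of the path at ωB97M-V/def2-TZVP//B3LYP-D3(BJ)/def2-SVP in the gas phase. It also has a reaction energy of -10.7 kcal/mol in electronic energy between the minima at the two ends of the path at B3LYP-D3(BJ)/def2-SVP in the gas phase.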